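How high is the climb from this small ring to an open chain? The step on the drawing is `CCC[C:8]1=[CH:7][C:6](=O)[C@@H:3]1C>>CCC/[C:8]([CH:7]=[C:6]=O)=[CH:3]/C`.

The step drawn here, read from left to right, is an electrocyclic ring opening of a cyclobutenone to a vinylketene.

Start with what the drawing gives. The reactant `CCC[C:8]1=[CH:7][C:6](=O)[C@@H:3]1C` has a four-membered ring of carbons: C3, C6, C7 and C8. C6 carries the carbonyl oxygen. C7 carries one hydrogen and a double bond to C8. C8 carries the propyl chain. C3 carries a methyl group and a hydrogen, and it is the stereocentre of the ring. The propyl chain and the methyl group sit right on the reacting carbons, yet their own bonds are drawn alike on both sides. In the product the ring is gone, and the carbonyl carbon has double bonds on both sides, to oxygen and to C7.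

The drawing breaks C6-C3. C6-C7 rises to a double bond, C8-C3 rises to a double bond, and C7-C8 drops to a single bond. That leaves plain questions for anyone planning around this step. How long is C6-C3 at the transition state? How far has its break come, and where do the neighbouring ring bonds stand at that point? Does either end of the breaking bond pick up charge as it stretches?

Take the length of the breaking bond. The calculation has C6-C3 at 1.57 Å at the reactant end of the path and C6-C3 at 2.09 Å at the transition state.

The charges are IAO charges and the bond orders are of Wiberg's kind, in the IAO basis.

Turning to the same bond, C6-C3 stands at 56% of its change in bond order at the transition state, with a C6-C3 bond order of 0.43. Around the ring, the transition state shows a C6-C7 bond order of 1.36, a C8-C3 bond order of 1.31 and a C7-C8 bond order of 1.36.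

Next come the two atoms that part company. The carbonyl carbon holds 0.37 e on C6 at the reactant end of the path and 0.39 e on C6 at the transition state. Its partner holds -0.15 e on C3 at the reactant end of the path and -0.21 e on C3 at the transition state.

Where does this structure lie between reactant and product? The transition state is central, and the path runs in one stage.

Now the energy. Unless something else is named, an energy here is an electronic energy at B3LYP-D3(BJ)/def2-SVP in the gas phase, and a barrier is counted from the reactant at its lowest located minimum. The climb comes out as a 29.4 kcal/mol barrier at B3LYP-D3(BJ)/def2-SVP in the gas phase, in electronic energy, above the reactant at its lowest located minimum.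

Where does the step end? The path to `C/C=C(\C=C=O)CCC` ends with a reaction energy of -1.2 kcal/mol at B3LYP-D3(BJ)/def2-SVP in the gas phase, in electronic energy, between the reactant and the product, each at its lowest located minimum.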